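How high is the barrier of this step, and how close does a forecast from the structures alone come?

Let us begin with what the forecaster could see, and what not. It had the drawn structures, the list of bonds that change, the level of theory, the medium and the question, and it had no number from the calculation. Look at the same drawing now: `CC(C)/[CH:3]=[S+:8]/[O-:6].FC(F)(F)[CH:1]=[CH2:2]>>CC(C)[C@H:3]1[S:8][O:6][CH2:2][C@H:1]1C(F)(F)F`. As drawn, from left to right, this step is a 1,3-dipolar cycloaddition of a sulfine (a thiocarbonyl oxide) to an alkene. Partner A is `CC(C)/[CH:3]=[S+:8]/[O-:6]`, which bears C3, O6 and S8, and partner B is `[CH2:2]=[CH:1]C(F)(F)F`, which bears C1 and C2.

Read the drawing atom by atom. In partner A the isopropyl group stands on C3, and S8 links C3 to O6. In partner B the trifluoromethyl group stands on C1, and C2 is the methylene end. Two bonds form, C3-C1 and O6-C2. C3-S8 drops to a single bond, and C1-C2 drops to a single bond. The product is a five-membered ring running C3, S8, O6, C2, C1.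

The forecaster reasoned that the trifluoromethyl group would polarize the alkene and make C2 the more electrophilic end. It reasoned that the formal negative charge would make O6 the most nucleophilic end of partner A, and that O6 would point at C2. The forecaster expected O6-C2 to be the more developed contact at the saddle point. It expected C3-C1 to trail, because that bond joins the two substituted carbons and should overlap less well. The forecaster judged that neither contact would be close to its final length, and it concluded that the transition state should lie near the middle of the path. The forecaster thought that the electron-poor alkene and the substituted carbon-carbon bond should push the barrier somewhat above that of the simplest sulfine cases.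

Now let us go through the calculation one question at a time. How far apart are C3 and C1 at the saddle point? The optimised structure has C3-C1 at 2.31 Å at the transition state, and the finished ring has C3-C1 at 1.55 Å at the product end of the path. The blind forecast of 2.40 Å for C3-C1 at the transition state was 0.09 Å too long, which counts as a hit.

And what about the carbon-oxygen contact? The same optimised structure has O6-C2 at 2.00 Å, and the finished ring has O6-C2 at 1.42 Å at the product end of the path. The blind forecast of 2.05 Å for O6-C2 at the transition state was 0.05 Å too long, which counts as a hit.

Distances are one measure, and bonding is another. For the bonding, by bond order is meant the Wiberg bond order in the IAO basis, by charge the IAO charge, at B3LYP-D3(BJ)/def2-SVP. At the saddle point the two new contacts appear as C3-C1 with a bond order of 0.35 at the transition state and O6-C2 with a bond order of 0.41. The bonds drawn in the partners appear as C3-S8 with a bond order of 1.35, C1-C2 with a bond order of 1.48 and S8-O6 with a bond order of 1.12. Put as progress, C3-C1 has made 36% of its change in bond order, and O6-C2 has made 41% of its change in bond order. The two forming bonds have made 38% of their change in bond order on average. The calculation assigns this structure a synchronicity of 0.93 at the transition state. On where the saddle point stands along the path, the blind forecast that the transition state would be central does not hold: the transition state is early. Seen as a whole, the path has a single stage.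

Next, look at the frontier orbitals of the two partners. Partner A has the HOMO of partner A at -6.7 eV at B3LYP-D3(BJ)/def2-SVP and the LUMO of partner A at -1.9 eV at B3LYP-D3(BJ)/def2-SVP. Partner B has the HOMO of partner B at -8.4 eV at B3LYP-D3(BJ)/def2-SVP and the LUMO of partner B at -0.9 eV at B3LYP-D3(BJ)/def2-SVP. Set side by side, the gap from the HOMO of partner A to the LUMO of partner B at B3LYP-D3(BJ)/def2-SVP, 5.8 eV, is smaller than the gap from the HOMO of partner B to the LUMO of partner A at B3LYP-D3(BJ)/def2-SVP, 6.5 eV.

Now we reach the height you asked about, and the convention comes with it: barriers are counted from the complex of the two partners; unless something else is named they are given in electronic energy, in the gas phase, at ωB97M-V/def2-TZVP//B3LYP-D3(BJ)/def2-SVP. Between the two ends of the path the calculation places a reaction energy of -26.7 kcal/mol in electronic energy between the minima at the two ends of the path at ωB97M-V/def2-TZVP//B3LYP-D3(BJ)/def2-SVP in the gas phase. The climb to the saddle point comes out as a 23.6 kcal/mol barrier in electronic energy above the complex of the two partners at ωB97M-V/def2-TZVP//B3LYP-D3(BJ)/def2-SVP in the gas phase. The blind forecast of 17.0 kcal/mol for the barrier in electronic energy above the complex of the two partners at ωB97M-V/def2-TZVP//B3LYP-D3(BJ)/def2-SVP in the gas phase was 6.6 kcal/mol too low.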